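For the step `c1([C@]([NH2+:9]CCC)(OCC(F)(F)F)[O-:5])cc2ccoc2cc(c1=O)C(=O)O.[O:8]=[c:2]1cccc[nH:4]1>>c12occc1cc([C@@]([NH:9]CCC)([OH:5])OCC(F)(F)F)c(c(C(=O)O)c2)=O.[OH:8][c:2]1[n:4]cccc1`, how high is the barrier, and how long are N9-H9 and H9-O8 in the transition structure?

The forecaster could see the structures and the bonds that change, but it could see no number of the calculation. The change drawn is a proton relay via 2-pyridone that turns a zwitterionic tetrahedral adduct into the neutral form. In the substrate N9 carries a formal positive charge and the hydrogen H9. O5 carries a formal negative charge and sits on the same tetrahedral carbon as N9. That carbon also bears the trifluoroethoxy group and the ring system. In the pyridone H4 sits on N4, and O8 is double-bonded to C2. Two bonds form, O5-H4 and H9-O8, and two break, N9-H9 and N4-H4. O8-C2 drops to a single bond.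

The forecaster pictured the pyridone bridging the two charged sites. It reasoned that separated charges on adjacent centres would be very costly in the gas phase. Neutralising them should therefore be strongly downhill even after paying for the change of the pyridone into its hydroxypyridine form. With only light atoms moving between preorganised partners, the barrier should be very small. The forecaster argued that zero-point and thermal corrections would erode it further. For the lengths, the forecaster reasoned that the strongly basic O5 would take H4 first. A transient pyridonate would then face the ammonium centre, and H9 would move only afterwards. N9-H9 should then be stretched only modestly beyond a normal value. H9-O8 should be a short, strong contact, clearly longer than a covalent bond.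

OrbMol v2 (a neural network potential) produced both geometries and energies. The zero is the path's first minimum, with gas-phase free energy (low modes after Grimme, 298 K, 1 atm); in that minimum the molecules lie together as a single complex. This step has a -1.4 kcal/mol reaction energy from the first minimum to the last, with the products together as one complex. At this level and from this zero, the step is less downhill than the forecaster expected. Its height comes out as a 1.7 kcal/mol barrier. The blind guess of 3.0 kcal/mol for the barrier came out 1.3 kcal/mol too high. A single arrangement and conformer of the partners was followed, and a lower one is not ruled out.

Next comes the proton H4. The reactant has an N4-H4 length of 1.05 Å at the start of the path, and the product has an O5-H4 separation of 0.99 Å at the end of the path. The saddle point has N4-H4 measuring 1.37 Å at the saddle point and O5-H4 at 1.13 Å at the saddle. Bond orders are of Wiberg's kind, taken from GFN2-xTB. The same structure carries an N4-H4 bond order of 0.34 at the transition state and an O5-H4 bond order of 0.52. In the pyridone ring it shows an O8-C2 bond order of 1.39.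

Now the proton H9. The reactant has N9-H9 measuring 1.04 Å at the reactant end. The computed saddle point has an N9-H9 bond order of 0.70 at the transition state and N9-H9 at 1.10 Å in the transition structure. The guess of 1.15 Å for N9-H9 was 0.05 Å too long.

On the oxygen side, the product has an H9-O8 separation of 1.00 Å at the product end. The transition state shows an H9-O8 bond order of 0.18 at the saddle point and H9-O8 at 1.51 Å in the transition state. The forecast of 1.42 Å for H9-O8 turned out 0.09 Å too short. The potential imitates ωB97M-V/def2-TZVPD. The energy of the saddle point was lowered by three tenths of a kcal/mol, a correction fitted to DFT on steps of this kind.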